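`CO/[CH:1]=[CH:9]\C.C[C:10](=[O:2])[O:3][OH:8]>>CO[C@@H:1]1[C@H:9](C)[O:8]1.C[C:10]([OH:2])=[O:3]`

`C/[CH:9]=[CH:1]\Cl.C[C:10](=[O:2])[O:3][OH:8]>>C[C@H:9]1[C@@H:1](Cl)[O:8]1.C[C:10]([OH:2])=[O:3]`

Read from left to right, both reactions drawn here are of one class: each is an epoxidation of an alkene by a peracid (the Prilezhaev reaction).

The two structures differ at one spot: the group on C1 is a methoxy group in the methoxy member and a chloro group in the chloro member. C1 is an alkene carbon that gains a bond to oxygen, so the changed group sits directly on a reacting atom. C1 is double-bonded to C9, and C9 carries a methyl group in both members. The other molecule is peracetic acid, identical in both reactions: a methyl group on C10, C10 double-bonded to O2 and single-bonded to O3, O3 joined to O8, and O8 carrying H8. Three bonds form: C9-O8, C1-O8 and H8-O2. Two bonds break: O8-H8 and O8-O3. C9-C1 drops to a single bond, C10-O2 drops to a single bond, and O3-C10 rises to a double bond. The products are an epoxide, a three-membered ring of C1, C9 and O8 that still carries the changed group on C1 and the methyl group on C9, and acetic acid.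

The two barriers have the same kind of zero: the separated molecules; at 1.0 kcal/mol or less a gap counts as too close to call; the level and the medium stay the same throughout: B3LYP-D3(BJ)/def2-SVP, in the gas phase; both kinds of energy rest on the geometries computed at B3LYP-D3(BJ)/def2-SVP, and the harmonic frequencies are computed there too; for the free energies every molecule counts as an ideal gas at 1 atm and 298.15 K; at the saddle point the two molecules move as one: of two molecules' translation and rotation only one molecule's is left, and the free energy counts that loss where the electronic energy does not.

In electronic energy one finds a barrier of 5.7 kcal/mol for the methoxy member and of 14.6 kcal/mol for the chloro member; the gap is 8.9 kcal/mol, and the lower barrier is the methoxy member's.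

The methoxy member's barrier stands at 18.0 kcal/mol and the chloro member's at 25.3 kcal/mol in free energy; the methoxy member's is the lower by 7.3 kcal/mol.

The barriers move by +12.3 kcal/mol for the methoxy member and by +10.7 kcal/mol for the chloro member between electronic energy and free energy; the gap between the two, counted as the chloro member's barrier less the methoxy member's, changes from +8.9 kcal/mol to +7.3 kcal/mol, by 1.6 kcal/mol.

With 551 pairs of 404 reactions of this class counted, a gap moves by 0.3 kcal/mol in the median where a barrier moves by 10.9 kcal/mol (sizes alone), and by 0.8 kcal/mol or less in eight pairs of ten; of the 390 pairs whose gap is called in electronic energy, the order in free energy is the same in 361, the reverse in none and too close to call in 29; the count takes in this pair too.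

Turning to a further pair of the class, the gap in electronic energy carries over to free energy as it is, within 0.8 kcal/mol in eight cases of ten; against a gap's 0.3 kcal/mol, a barrier's own median move is 10.9 kcal/mol: twice as much or more; these numbers are on the change of the kind of energy alone, not on how true the harmonic treatment is.

For this pair the gap's move is 1.6 kcal/mol: beyond the 0.8 kcal/mol that covers eight cases of ten; the pair's order holds: the methoxy member has the lower barrier in electronic energy and in free energy.

How often such an estimate holds was counted on some computed cases of the class; for further cases it may hold less often.

Outside that comparison, on the same geometries, ωB97M-V/def2-TZVP gives electronic barriers of 18.4 kcal/mol for the methoxy member and 26.2 kcal/mol for the chloro member, though it may overshoot there.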